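Trust the drawing and nothing else for now. The reaction is `Br[C:6]#[N+:1][O-:2].[CH2:5]=[O:4]>>Br[C:6]1=[N:1][O:2][CH2:5][O:4]1`. A bromine atom sits on C6, and it is the only substituent there. C6 is triply bonded to N1, which bears a positive formal charge, and N1 carries O2, which bears a negative one. In the other molecule C5 is a methylene end, doubly bonded to O4, with two hydrogens and no further group. The step drawn here, read from left to right, is a 1,3-dipolar cycloaddition of a nitrile oxide to a carbonyl group.

The drawing demands two new bonds: C6-O4 forms and O2-C5 forms. A ring of five atoms closes, running C6, N1, O2, C5, O4 and back to C6. Count the bonds at C6 on the right: one to bromine, a double one to N1, one to O4. Count those at O2 as well: on the left it holds N1 alone, on the right N1 and C5. C5 on the right stands between O2 and O4, still with its two hydrogens. The product shows no formal charges. C6-N1 is drawn triple on the left and double on the right. O4-C5 drops to a single bond.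

Open for now: where the transition state lies, how high it stands, and how far the two forming bonds have come there. Numbers need terms. Unless something else is named, an energy here is an electronic energy at B3LYP-D3(BJ)/def2-SVP in the gas phase, and a barrier is counted from the complex of the two partners. By bond order is meant the Wiberg bond order in the IAO basis, by charge the IAO charge. The path runs in one stage. The bonds to watch are C6-O4 and O2-C5.

What separates C6 from O4, and O2 from C5, at the start of the stretch in which these bonds change? 2% into the stretch of the path in which the bonds change, the electronic energy at B3LYP-D3(BJ)/def2-SVP in the gas phase stands at 5.7 kcal/mol above the complex of the two partners; C6-O4 is 2.42 Å long (bond order 0.04), O2-C5 is 2.42 Å long (0.09).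

Where, then, is the transition state? The transition state lies at 40% of the stretch of the path in which the bonds change. And how high does it stand? The step carries a barrier of 13.3 kcal/mol in electronic energy above the complex of the two partners at B3LYP-D3(BJ)/def2-SVP in the gas phase. Beside it stands a barrier of 13.9 kcal/mol in electronic energy above the complex of the two partners at ωB97M-V/def2-TZVP//B3LYP-D3(BJ)/def2-SVP in the gas phase.

How far have C6-O4 and O2-C5 come at the transition state, measured by bond order? The two forming bonds have made 29% of their change in bond order at the transition state, on average: by that measure (under 40% early, over 60% late) it is early; where it lies on the way, in per cent of the stretch, is another measure.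

What do C6-O4 and O2-C5 measure at the transition state? 40% into the stretch of the path in which the bonds change, the electronic energy at B3LYP-D3(BJ)/def2-SVP in the gas phase stands at 13.3 kcal/mol above the complex of the two partners; C6-O4 is 2.00 Å long (bond order 0.28), O2-C5 is 2.09 Å long (0.32). The point at 40% of that stretch is not the path's end: its energy stands 46.8 kcal/mol above the minimum at the product end of the path. The calculation assigns the step a -33.5 kcal/mol reaction energy in electronic energy between the minima at the two ends of the path at B3LYP-D3(BJ)/def2-SVP in the gas phase. B3LYP-D3(BJ)/def2-SVP puts this step's reaction energy too high: on the same geometries ωB97M-V/def2-TZVP gives -43.0 kcal/mol.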